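On seeing `c1c(-c2c(c(OC)cc(O[C@H]3C[C@H](OC)C3)c2)F)[cH:1][cH:8][c:5]2O[C@H](CCc12)[C@H]1[C@@H](C1)C(=O)O.[CH3:4]>>c1(C2C=C3CC[C@@H](O[C:5]3[C@H:8]([CH:1]=2)[CH3:4])[C@@H]2C[C@H]2C(O)=O)c(c(OC)cc(O[C@H]2C[C@@H](C2)OC)c1)F`, the forecaster thought of a methyl radical attacking C8 and giving a cyclohexadienyl radical. The drawing shows an attack of a small carbon radical at a carbon of a six-membered aromatic ring.

What barrier should such an attack have? The forecaster reasoned that a hydrogen as the only substituent should leave C8 open to attack. It expected the new radical to spread over C5, C1 and the carbon para to C8. The forecaster thought the oxygen on C5 could stabilise this system a little. It reasoned that the aryl group, meta to C8, would give little direct help. The forecaster judged that the electronic effect should be modest, and that the barrier should stay close to that of methyl adding to a simple benzene ring. It pictured an electron-rich, extended ring as pulling the barrier slightly under that value. The forecaster assumed that a nearly neutral methyl radical would bring no strong polar acceleration. It reasoned that joining two separate species into one should add an entropy cost on top of the electronic barrier.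

How long should the forming bond be? The forecaster expected a moderately exothermic addition, with a strong new bond set against what the ring would give up. It reasoned that the transition state should be early. It expected C8-C4 to remain long there.

What is the barrier? For the energies, gas-phase free energy (low modes treated after Grimme, 1 atm and 298 K) is meant, counted from the separated molecules. Both geometries and energies were produced by OrbMol v2 (a neural network potential). The calculation shows a barrier that comes to 18.8 kcal/mol. The blind guess of 16.0 kcal/mol for the barrier was 2.8 kcal/mol too low. The barrier comes from one starting conformer.

What do the two sides of the step come to? The step as a whole comes with a reaction energy that comes to -4.8 kcal/mol between the isolated, relaxed molecules of both sides.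

What becomes of the two ring bonds at C8? In the product, C8-C5 and C1-C8 are drawn as single bonds. The reactant ring has C8-C5 measuring 1.39 Å at the reactant end and C1-C8 at 1.38 Å at the reactant end. The saddle point has a C8-C5 distance of 1.41 Å at the saddle point and C1-C8 at 1.40 Å at the transition state. The product has a C8-C5 length of 1.49 Å in the path's last minimum and C1-C8 at 1.50 Å at the product end of the path.

And the distance between C8 and C4? The product has C8-C4 measuring 1.54 Å at the product end. The saddle point has C8-C4 at 2.19 Å in the transition state. The guess of 2.29 Å for C8-C4 proved 0.10 Å too long. The potential imitates ωB97M-V with def2-TZVPD. One shift fitted to DFT on related steps raised the energy of the separated reactants by four tenths of a kcal/mol.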